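When the nitrone `COC(=O)C[N+:5](=[CH2:8])[O-:6]` meets the alkyne `c1coc([C:2]#[CH:4])n1`, which alkyne carbon ends up bonded to oxygen?

The structures set out the fork. In the nitrone, C8 is a methylene end doubly bonded to N5, which bears a formal positive charge, and O6 sits on N5 with a formal negative charge. N5 also carries the side chain with the ester group. In the alkyne, C4 is the terminal carbon and bears hydrogen, while C2 bears the oxazole ring. Each alkyne carbon can be joined to either end of the nitrone, and each of the two ways forms two new bonds.

One way is drawn as `COC(=O)C[N+:5](=[CH2:8])[O-:6].c1coc([C:2]#[CH:4])n1>>COC(=O)C[N:5]1[CH2:8][CH:4]=[C:2](c2ncco2)[O:6]1`. Here C8-C4 forms and O6-C2 forms, and the product is `COC(=O)C[N:5]1[CH2:8][CH:4]=[C:2](c2ncco2)[O:6]1`. This is the substituted carbon at oxygen path: the carbon with the oxazole ring ends up on O6. The other way is drawn as `COC(=O)C[N+:5](=[CH2:8])[O-:6].c1coc([C:2]#[CH:4])n1>>COC(=O)C[N:5]1[CH2:8][C:2](c2ncco2)=[CH:4][O:6]1`. Here C8-C2 forms and O6-C4 forms, and the product is `COC(=O)C[N:5]1[CH2:8][C:2](c2ncco2)=[CH:4][O:6]1`. This is the substituted carbon at carbon path: the carbon with the oxazole ring ends up on C8. Either product holds a five-membered ring made of N5, O6, C8 and the two alkyne carbons, with the side chain still on N5. On either path, C8-N5 drops to a single bond and C2-C4 drops from a triple to a double bond.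

Three questions are open. How far has each new bond come at its transition state? How high is each barrier? And what separates the two transition states?

By bond order is meant the Wiberg bond order in the IAO basis, by charge the IAO charge, at B3LYP-D3(BJ)/def2-SVP. On both paths the reacting atoms form a ring of five atoms at the transition state. One optimised structure has lengths of 2.12 Å for C8-C4 and 2.30 Å for O6-C2 at the transition state of the substituted carbon at oxygen path. Its counterpart has lengths of 2.29 Å for C8-C2 and 2.06 Å for O6-C4 at the transition state of the substituted carbon at carbon path.

Now the energies, counted from one common zero for the two paths. Unless something else is named, an energy here is an electronic energy at ωB97M-V/def2-TZVP on geometries from B3LYP-D3(BJ)/def2-SVP in the gas phase and a barrier is counted from the separated molecules. Setting the two barriers side by side, from the substituted carbon at oxygen path to the substituted carbon at carbon path the barrier in electronic energy above the separated molecules at ωB97M-V/def2-TZVP//B3LYP-D3(BJ)/def2-SVP in the gas phase goes down by 1.7 kcal/mol, from 9.0 kcal/mol to 7.3 kcal/mol. The substituted carbon at carbon path is favoured over the substituted carbon at oxygen path, of the paths computed. This verdict belongs to the level named with the gap, and some of the levels tried name the other path.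

What, then, sets the two transition states apart? Take the new bonds in turn, path by path. C8-C4 is further along than O6-C2 at the transition state of the substituted carbon at oxygen path. O6-C4 and C8-C2 are about equally far along at the transition state of the substituted carbon at carbon path. And where on the way from reactants to product do these structures stand? The transition state is early in both paths.

Charge is the next thing to ask about, beginning at the two ends of the nitrone. The two paths are about the same in the charge on C8 and the charge on O6, all at the transition state. The alkyne carbons remain. For these, the calculation has C4 with a charge of -0.20 e at the transition state of the substituted carbon at oxygen path beside C2 with a charge of -0.02 e. The rival structure has C4 with a charge of -0.10 e at the transition state of the substituted carbon at carbon path beside C2 with a charge of -0.13 e.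

The two products carry the oxazole ring at different positions of the new ring, one on the carbon bonded to O6 and the other on the carbon bonded to C8. How do their reaction energies compare? The reaction energy in electronic energy between the separate, relaxed molecules of the two sides at ωB97M-V/def2-TZVP//B3LYP-D3(BJ)/def2-SVP in the gas phase on the substituted carbon at carbon path, -59.3 kcal/mol, is lower than that on the substituted carbon at oxygen path, -56.3 kcal/mol.

And the barriers at the level of the geometries themselves? The barrier in electronic energy above the separated molecules at B3LYP-D3(BJ)/def2-SVP in the gas phase on the substituted carbon at oxygen path, 1.7 kcal/mol, and that on the substituted carbon at carbon path, 1.3 kcal/mol, are about the same.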